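`CC[C:4]([CH2:9][CH2:8][CH:1]=[CH2:7])=[CH2:6]`

Two sigma bonds carry this rearrangement: C7-C6 forms and C8-C9 breaks. In the labelled reactant `CC[C:4]([CH2:9][CH2:8][CH:1]=[CH2:7])=[CH2:6]`, C9 and C8 are the two methylene carbons that link the substituted alkene carbon C4 to the vinyl carbon C1, while C6 and C7 are the two terminal methylene ends. The drawn structures show what goes with the exchange of sigma bonds. C1-C8 rises to a double bond and C9-C4 rises to a double bond. C7-C1 drops to a single bond and C4-C6 drops to a single bond. The ethyl group stays on C4 throughout. Written without labels, the product `C=CCCC(=C)CC` is the same molecule as the reactant, so the step interchanges atoms within one constitution.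

At the saddle point the reacting atoms C1, C7, C6, C4, C9 and C8 form a ring of six atoms, in the boat shape. This saddle point and the minima on both sides were optimised at B3LYP-D3(BJ)/def2-SVP in the gas phase; every other level discussed below is a single point on those geometries.

Two questions are open for a case of this kind. How high does the boat saddle point stand above the reactant? By how much does that number move when the functional and the basis set are changed while the geometries are kept?

As a convention for what comes next, energies are given in electronic energy at B3LYP-D3(BJ)/def2-SVP in the gas phase, unless something else is named, and a barrier is counted from the reactant at its lowest located minimum. For the geometry's own level the calculation gives a barrier of 39.0 kcal/mol in electronic energy above the reactant at its lowest located minimum at B3LYP-D3(BJ)/def2-SVP in the gas phase. The next functional in the series yields a barrier of 41.3 kcal/mol in electronic energy above the reactant at its lowest located minimum at PBE0-D3(BJ)/def2-SVP//B3LYP-D3(BJ)/def2-SVP in the gas phase. The third functional, in the same basis set, yields a barrier of 46.3 kcal/mol in electronic energy above the reactant at its lowest located minimum at ωB97M-V/def2-SVP//B3LYP-D3(BJ)/def2-SVP in the gas phase. The fourth level, which changes the basis set as well, yields a barrier of 45.8 kcal/mol in electronic energy above the reactant at its lowest located minimum at ωB97X-D/6-311+G(d,p)//B3LYP-D3(BJ)/def2-SVP in the gas phase.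

The reaction energy is treated separately, and the calculation gives a reaction energy of 0.0 kcal/mol in electronic energy between the separate, relaxed molecules of the two sides at B3LYP-D3(BJ)/def2-SVP in the gas phase.

The shifts against the geometry's own level come in the same order. According to the calculation, going from B3LYP-D3(BJ)/def2-SVP to PBE0-D3(BJ)/def2-SVP//B3LYP-D3(BJ)/def2-SVP, in electronic energy in the gas phase, raises the barrier, counted from the reactant at its lowest located minimum, by 2.3 kcal/mol. Likewise, going from B3LYP-D3(BJ)/def2-SVP to ωB97M-V/def2-SVP//B3LYP-D3(BJ)/def2-SVP, in electronic energy in the gas phase, raises the barrier, counted from the reactant at its lowest located minimum, by 7.2 kcal/mol. Finally, going from B3LYP-D3(BJ)/def2-SVP to ωB97X-D/6-311+G(d,p)//B3LYP-D3(BJ)/def2-SVP, in electronic energy in the gas phase, raises the barrier, counted from the reactant at its lowest located minimum, by 6.7 kcal/mol.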